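`COc1cccc([C:3](=[CH2:2])[CH2:4][Se@@:8](C)=[O:7])c1`

The bond to be made is C2-O7 and the bond to be broken is C4-Se8, in this reaction: `COc1cccc([C:3](=[CH2:2])[CH2:4][Se@@:8](C)=[O:7])c1>>COc1cccc([C:3]([CH2:2][O:7][Se:8]C)=[CH2:4])c1`. As drawn, from left to right, this step is a [2,3]-sigmatropic rearrangement of an allylic sulfoxide or selenoxide (the Mislow-Evans type).

What is the starting molecule? It is an allylic selenoxide. Selenium Se8 carries a methyl group, the doubly bonded oxygen O7 and the methylene carbon C4, and it is drawn as a stereocentre. C4 is joined to C3. Besides C4, C3 carries an aryl ring with a methoxy group meta to the point of attachment, and it is doubly bonded to the terminal methylene carbon C2.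

What does the product look like? Oxygen O7 bridges C2 and Se8, and Se8 carries O7 and the methyl group, with no stereocentre drawn. C3 carries the aryl ring, the oxygen-bearing methylene C2 and the terminal methylene C4.

What else changes in the drawing? C3-C4 rises to a double bond, C2-C3 drops to a single bond, and Se8-O7 drops to a single bond. At the saddle point the reacting atoms form a ring of five atoms.

The geometries are those optimised in the gas phase, and a solvent model enters by single-point energies on them; the level is B3LYP-D3(BJ)/def2-SVP throughout, and the kind of energy is electronic; each barrier stands above the reactant at its lowest located minimum. For this step the calculation gives a barrier of 13.4 kcal/mol in the gas phase and of 13.7 kcal/mol in a conductor-like polarizable continuum model of toluene: a change of +0.3 kcal/mol. In the class as counted, 157 steps, the barrier shifts by a median of +1.5 kcal/mol, in eight of ten steps by +1.0 kcal/mol to +1.8 kcal/mol; this step is one of the counted; it lies below that span. Where a further step of this class comes in, the barrier in the conductor-like model of toluene is estimated as the one in the gas phase plus 1.5 kcal/mol, the margin being 0.5 kcal/mol (so far does the span reach from its median); the margin is as wide as the shift scatters in the class and says nothing of a model's accuracy. Carried out on this step, the rule gives 13.4 kcal/mol plus 1.5 kcal/mol, that is 14.9 kcal/mol; the barrier computed in the conductor-like model of toluene is 13.7 kcal/mol, so that 1.2 kcal/mol lies between the two, outside the margin; with nothing added the gap would be 0.3 kcal/mol: on this step the rule does worse than leaving the barrier as it is.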